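Two bonds are at stake in `CC[C:4](CC)=[O+:1][O-:7]>>CC[C:4]1(CC)[O:1][O:7]1`: C4-O7 and C4-O1. In the reactant, C4 carries two ethyl groups, each through its methylene end, and stands in a double bond to O1. O1 bears a positive formal charge and a single bond to O7, and O7 bears a negative formal charge and has O1 as its one neighbour. The chain of C4, O1 and O7 is open, with its two ends unconnected. C4 is joined to O1 and O1 to O7, so a link between C4 and O7 closes a ring. C4-O7 forms in this step. C4-O1 drops to a single bond. No bond breaks outright, no hydrogen moves, and every atom of the reactant stands in the product. O1 has the same two neighbours, C4 and O7, on both sides of the arrow, while O7 gains C4 as its second neighbour. C4 ends with four neighbours: the two ethyl carbons, O1 and O7. The two formal charges are gone in the product, where every atom is neutral as drawn. The link between the two oxygens is a single bond on both sides. The ethyl groups are alike and stand on the same carbon on both sides, outside the bonds that change. The product is a three-membered ring of one carbon and two oxygens, a dioxirane. How high is the barrier to this ring closure?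

Energies are electronic, at B3LYP-D3(BJ)/def2-SVP; the barrier is counted from the minimum at the reactant end of the path; each number in a solvent rests on single points at the gas-phase geometries and is set against the gas phase; 0.5 kcal/mol or less counts as about the same. The calculation gives the ring closure a barrier of 23.5 kcal/mol in the gas phase. The conductor-like model leaves the barrier unchanged to the tenth of a kcal/mol in acetonitrile and leaves it unchanged to the tenth of a kcal/mol in toluene: both count as about the same as in the gas phase. SMD leaves the barrier unchanged to the tenth of a kcal/mol in acetonitrile and leaves it unchanged to the tenth of a kcal/mol in toluene: both count as about the same as in the gas phase. Which of the two continuum models is used, the conductor-like one or SMD, moves the barrier by no more than 0.5 kcal/mol for either solvent. The charges are IAO charges. The labelled atoms are C4, the carbon bearing the two ethyl groups, and O1 and O7, the two oxygens; at them C4-O7 forms and C4-O1 drops to a single bond. Signs aside, the labelled atoms bear 0.23 e more charge at the transition state than at the reactant end of the path. In every 100 steps computed alike whose labelled atoms bear over 0.10 e more charge, signs aside, at the transition state, acetonitrile in the conductor-like model lowers the barrier in 62, raises it in 17 and leaves it about the same in 21: this step belongs to the 21 with about the same barrier; in SMD acetonitrile leaves this step's barrier about the same.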